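`CC(=O)/[CH:3]=[N+:8](/C)[O-:2].c1coc([C:7]#[N:6])n1`

C3-N6 and O2-C7 are the bonds to be made in `CC(=O)/[CH:3]=[N+:8](/C)[O-:2].c1coc([C:7]#[N:6])n1>>CC(=O)[C@@H:3]1[N:8](C)[O:2][C:7](c2ncco2)=[N:6]1`. The step drawn here, read from left to right, is a 1,3-dipolar cycloaddition of a nitrone to a cyano group.

What does the nitrone bring? Its reacting atoms run C3, N8, O2. C3 bears one hydrogen and an acetyl group and is doubly bonded to N8. N8 bears a methyl group and a formal positive charge, and O2 bears a formal negative charge.

What does the other molecule bring? Its cyano group is C7 triply bonded to N6. C7 stands on the carbon between the oxygen and the nitrogen of an oxazole ring.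

Does any drawn bond break outright? None does. C3-N8 drops to a single bond, N6-C7 goes from a triple to a double bond, and the formal charges on N8 and O2 are gone.

What is the product? It is `CC(=O)[C@H:3]1[N:6]=[C:7](c2ncco2)[O:2][N:8]1C`, a five-membered ring running C3, N8, O2, C7, N6. C3 keeps its hydrogen and acetyl group and is drawn with a defined configuration, and C7 keeps the oxazole ring.

As its zero a barrier has the separated molecules; every barrier here is an electronic energy at B3LYP-D3(BJ)/def2-SVP; every structure stays as optimised in the gas phase; a solvent model changes the energy alone. This step's barrier stands at 12.1 kcal/mol in the gas phase and at 13.9 kcal/mol in a conductor-like polarizable continuum model of acetonitrile: the change of medium shifts the barrier by +1.8 kcal/mol. Looking at all 56 counted steps of this class, this change of medium moves the barrier by +4.1 kcal/mol in the median; +1.6 kcal/mol to +6.2 kcal/mol covers eight of ten steps; this step belongs to those counted and lies within that span. When a further step of the class is taken up, add 4.1 kcal/mol to its barrier in the gas phase to estimate the one in the conductor-like model of acetonitrile; that estimate has a margin of 2.5 kcal/mol, the farthest that the span runs from its median; the margin speaks of the shift alone and leaves open whether the continuum model is right; more than half of the median shift is margin here (2.5 kcal/mol of 4.1 kcal/mol): the direction carries to a further step, the size much less so. For the step at hand, 12.1 kcal/mol plus 4.1 kcal/mol gives 16.2 kcal/mol, while the conductor-like model of acetonitrile gives 13.9 kcal/mol, and that leaves 2.3 kcal/mol, inside the margin; had nothing been added, only 1.8 kcal/mol would lie between the two: this step is served better without the rule.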